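Two bonds have to be made and none broken outright in `O=C(c1cccc([C:7]#[N+:1][S-:5])c1)C(F)(F)F.Cl[C:6]#[CH:2]>>O=C(c1cccc(-[c:7]2[n:1][s:5][cH:2][c:6]2Cl)c1)C(F)(F)F`: C7-C6 and S5-C2 are the new ones, while C7-N1 and C6-C2 are drawn as triple bonds on the left and lose bond order on the way to the right. Take the left side one partner at a time. The bigger reactant is an aryl ring with two groups in a meta relation: a trifluoroacetyl group and a nitrile sulfide. In the nitrile sulfide the chain runs C7, N1, S5: C7 is bonded to the aryl ring and triple-bonded to N1, N1 carries a formal positive charge, and S5, at the end of the chain, carries a formal negative charge. The other reactant is chloroacetylene, `[CH:2]#[C:6]Cl`, where C6 carries the chlorine and C2 carries the hydrogen. Its two ends differ, so there are two ways to pair them with the two ends of the chain. The product as drawn settles the pairing: C6 goes to C7 and C2 goes to S5. The chlorine therefore stands on the ring carbon next to the aryl-bearing C7, and the hydrogen stands on the ring carbon next to S5. The product has a new five-membered ring. Going round it, the atoms are C7, N1, S5, C2 and C6, and then back to C7. The nitrogen-sulfur link is already there in the reactant and is carried into the ring. The trifluoroacetyl group and the aryl ring take no part in the bond changes: they are the same on both sides of the arrow. Every atom of the two reactants ends up in the product.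

No structure was relaxed in a solvent: each number there rests on single points at the gas-phase geometries and is set against the gas phase; energies are electronic, at B3LYP-D3(BJ)/def2-SVP, the barrier counted from the complex of the two partners; 0.5 kcal/mol or less counts as about the same. The calculation gives this step a barrier of 15.6 kcal/mol in the gas phase. In the conductor-like model acetonitrile raises the barrier by 0.7 kcal/mol and toluene raises it by 0.3 kcal/mol: the second counts as about the same as in the gas phase. In SMD acetonitrile raises the barrier by 0.5 kcal/mol and toluene raises it by 0.4 kcal/mol: both count as about the same as in the gas phase. For each solvent the two continuum models, the conductor-like one and SMD, give barriers within 0.5 kcal/mol of each other. The charges are IAO charges. The labelled atoms are C7, the aryl-bearing carbon of the nitrile sulfide, N1 and S5 along its chain, and C6 and C2 of chloroacetylene; at them C7-C6 and S5-C2 form, and C7-N1 and C6-C2 lose bond order. Signs aside, the labelled atoms bear about as much charge at the transition state as at the reactant end of the path. Of every 100 steps computed alike whose labelled atoms bear about as much charge, signs aside, at the transition state, acetonitrile in the conductor-like model lowers the barrier in 46, leaves it about the same in 36 and raises it in 18: this step is one of the 18 with the higher barrier; in SMD acetonitrile leaves this step's barrier about the same.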